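Start with the molecule itself, `N#C[C@H:8]1[C@H]2CC[N:1]21`. You see a nitrogen, N1, at the junction of two small rings: a ring of three atoms that holds N1, C8 and a further carbon, and a ring of four atoms that holds N1, that same carbon and two methylene groups. C8 carries the cyano group and one hydrogen, H8. N1 and C8 are direct neighbours.

Now look at the product, `N#C[C-:8]1[C@H]2CC[NH+:1]21`. What has moved? Only H8. The C8-H8 bond breaks and the N1-H8 bond forms. C8 is drawn with a negative formal charge, N1 with a positive one, and both rings are still there as drawn. The hydrogen passes between two atoms that are bonded to one another, so at the saddle point the reacting atoms N1, H8 and C8 form a ring of three atoms.

Before you compute anything for this case, you can ask what related reactions do. Related in what sense?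

The class is defined by the bonds that form and break (N1-H8 forms, and C8-H8 breaks), by one reactant molecule and by the data set of Grambow, Pattanaik and Green, computed anew at B3LYP-D3(BJ)/def2-SVP; nothing else is shared by rule. The numbers of the class are counted over 52 of the reactions of this class from the data set of Grambow, Pattanaik and Green that we have computed anew, drawn by lot, each with a path of our own that joins its two ends.

Take the geometry before the energies. How close does the hydrogen sit to the nitrogen when the saddle point is reached? Over those reactions you find a median N1-H8 length of 1.18 Å at the transition states of the class. On the carbon side, the upper end of the spread is marked by a 90th-percentile C8-H8 length of 1.57 Å.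

What does this say for our molecule? For the forming bond, the class card's estimate of 1.18 Å for N1-H8 at the transition state, made without this reaction, came out 0.01 Å too short. For the breaking bond, the class card's estimate of 1.39 Å for C8-H8 at the transition state, made without this reaction, came out 0.02 Å too long. The optimised saddle point of this reaction has lengths of 1.19 Å for N1-H8 and 1.37 Å for C8-H8 at the transition state. As for its place along the path, the transition state is central.

Now you need energies, and with them a convention: the level is ωB97M-V/def2-TZVP//B3LYP-D3(BJ)/def2-SVP in the gas phase and the energies are given in electronic energy, unless something else is named; a barrier is counted from the minimum at the reactant end of the path.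

How high is the climb across the set of reactions? The anchor is a median barrier of the class of 75.6 kcal/mol in electronic energy above the minimum at the reactant end of the path. How wide is the spread around it? At one end stands a 10th-percentile barrier of the class of 64.9 kcal/mol. At the other end stands a 90th-percentile barrier of the class of 88.3 kcal/mol.

You can now ask what this gives when it is turned on our bicyclic nitrile. In the test, the class card's estimate of 75.8 kcal/mol for the barrier in electronic energy above the minimum at the reactant end of the path at ωB97M-V/def2-TZVP//B3LYP-D3(BJ)/def2-SVP in the gas phase, made without this reaction, came out 16.5 kcal/mol too high.

How good is such an estimate over the whole set? The check yields a mean absolute error of 8.9 kcal/mol for the card's own estimate of the barrier in electronic energy (the median of the other members), each member left out in turn. You can also count how often it lands close: for 10% of the members the left-out estimate lies within two kcal/mol of the calculated barrier.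

And the case itself? For the shift of H8 from C8 to N1, the calculation finds a 59.3 kcal/mol barrier in electronic energy above the minimum at the reactant end of the path at ωB97M-V/def2-TZVP//B3LYP-D3(BJ)/def2-SVP in the gas phase. Where does the path end, once H8 has arrived on N1 and the charges are drawn apart? The product minimum is reached with a reaction energy of 35.4 kcal/mol in electronic energy between the minima at the two ends of the path at ωB97M-V/def2-TZVP//B3LYP-D3(BJ)/def2-SVP in the gas phase.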